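Let us put the two molecules on the board: `N#CC[N:9]=[N+:5]=[N-:8]` and `CC(C)(C)O[C:4](C)=[CH2:3]`. On the azide, N9 carries a cyanomethyl group and N8 is the bare terminal nitrogen. On the alkene, C4 carries a methyl group and a tert-butoxy oxygen, while C3 is a methylene end. We draw the whole change as `N#CC[N:9]=[N+:5]=[N-:8].CC(C)(C)O[C:4](C)=[CH2:3]>>CC(C)(C)O[C@@:4]1(C)[N:8]=[N:5][N:9](CC#N)[CH2:3]1`.

The step drawn here, read from left to right, is a 1,3-dipolar cycloaddition of an azide to an alkene.

Two bonds form, N9-C3 and N8-C4, and the ring that closes has five atoms: C3, C4, N8, N5 and N9. C3-C4 drops to a single bond, and N9-N5 drops to a single bond.

What should we make of this pair? From the structures one would expect the tert-butoxy oxygen to push lone-pair density onto C3. The forecaster reasoned that the cyano group should lower the empty orbital of the azide, so that the alkene would donate into it. Such a pairing should make for an easy step. The forecaster argued that the orientation drawn here would run against that pairing. It reasoned that the electron-rich C3 would rather attack N8. It thought that the approach of N8 to C4 would be hard, since C4 would carry both the methyl and the tert-butoxy group. The forecaster expected a barrier noticeably above that of a well-matched azide and alkene. For the overall energy, the forecaster reasoned that trading two pi bonds for two sigma bonds should release a great deal. The forecaster judged that the loss of oxygen conjugation would take some of that back.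

Before we quote any height, we settle the terms: what follows is electronic energy at ωB97M-V/def2-TZVP on geometries from B3LYP-D3(BJ)/def2-SVP in the gas phase, with each barrier counted from the separated molecules, wherever nothing else is named. The calculation finds a 24.2 kcal/mol barrier at ωB97M-V/def2-TZVP//B3LYP-D3(BJ)/def2-SVP in the gas phase, in electronic energy, above the separated molecules. The blind forecast of 22.0 kcal/mol for the barrier in electronic energy above the separated molecules at ωB97M-V/def2-TZVP//B3LYP-D3(BJ)/def2-SVP in the gas phase proved 2.2 kcal/mol too low.

Our other starting point is the complex of the two molecules. There we have a 28.9 kcal/mol barrier at ωB97M-V/def2-TZVP//B3LYP-D3(BJ)/def2-SVP in the gas phase, in electronic energy, above the complex of the two partners. How far apart do the two zeros lie? Counted from the complex of the two partners the barrier in electronic energy at B3LYP-D3(BJ)/def2-SVP in the gas phase is 6.4 kcal/mol higher than counted from the separated molecules. The depth of the complex is no sharp number here: in a double-zeta basis close partners borrow each other's basis functions, and that lowers both the complex and the transition state by a few kcal/mol against the separated molecules.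

Now we keep the geometries and change only the method behind the energy. On the geometries optimised at B3LYP-D3(BJ)/def2-SVP, the saddle point's and those of the minima on both sides, the barrier in electronic energy above the separated molecules in the gas phase comes to 16.6 kcal/mol at B3LYP-D3(BJ)/def2-SVP, 22.6 kcal/mol at ωB97X-D/6-311+G(d,p), 21.4 kcal/mol at ωB97X-D/def2-SVP and 24.2 kcal/mol at ωB97M-V/def2-TZVP. We can also measure each step away from the geometry's own level. From B3LYP-D3(BJ)/def2-SVP to ωB97X-D/def2-SVP//B3LYP-D3(BJ)/def2-SVP the barrier, counted from the separated molecules, rises by 4.8 kcal/mol; both barriers are in electronic energy in the gas phase. Likewise, from B3LYP-D3(BJ)/def2-SVP to ωB97X-D/6-311+G(d,p)//B3LYP-D3(BJ)/def2-SVP the barrier, counted from the separated molecules, rises by 6.0 kcal/mol; both barriers are in electronic energy in the gas phase.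

Where does the step lead? The path ends with a -27.1 kcal/mol reaction energy at ωB97M-V/def2-TZVP//B3LYP-D3(BJ)/def2-SVP in the gas phase, in electronic energy, between the minima at the two ends of the path. The same minima give a -22.4 kcal/mol reaction energy at B3LYP-D3(BJ)/def2-SVP in the gas phase, in electronic energy, between the minima at the two ends of the path. The two sides show a -32.0 kcal/mol reaction energy at ωB97M-V/def2-TZVP//B3LYP-D3(BJ)/def2-SVP in the gas phase, in electronic energy, between the separate, relaxed molecules of the two sides. The blind forecast of -31.0 kcal/mol for the reaction energy in electronic energy between the separate, relaxed molecules of the two sides at ωB97M-V/def2-TZVP//B3LYP-D3(BJ)/def2-SVP in the gas phase proved 1.0 kcal/mol too high, which counts as a hit.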